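Read from the structures of `FC(F)(F)[C:1]#[N+:5][O-:4].c1coc([CH:3]=[O:2])n1>>FC(F)(F)[C:1]1=[N:5][O:4][C@@H:3](c2ncco2)[O:2]1`, the groups at the reacting atoms are a trifluoromethyl group on C1 and an oxazole ring on C3.

The step drawn here, read from left to right, is a 1,3-dipolar cycloaddition of a nitrile oxide to a carbonyl group.

The nitrile oxide `FC(F)(F)[C:1]#[N+:5][O-:4]` has a chain of three reacting atoms, C1, N5 and O4, with a triple bond between C1 and N5, a formal positive charge on N5 and a formal negative charge on O4. C1 bears the trifluoromethyl group as its one substituent and carries no hydrogen. The aldehyde `c1coc([CH:3]=[O:2])n1` has a carbonyl group of C3 and O2. C3 bears one hydrogen and the oxazole ring, joined through the ring carbon that lies between the ring oxygen and the ring nitrogen. The atoms of that ring carry no labels, and none of its bonds stands among those that change.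

Two bonds form in this step. C1-O2 joins the carbon end of the nitrile oxide to the carbonyl oxygen, and O4-C3 joins the oxygen end of the nitrile oxide to the carbonyl carbon. In the same step C1-N5 drops to a double bond and O2-C3 drops to a single bond. O4-N5 is drawn as a single bond on both sides.

The product `FC(F)(F)[C:1]1=[N:5][O:4][C@@H:3](c2ncco2)[O:2]1` holds a new five-membered ring of C1, N5, O4, C3 and O2, and it carries no formal charges. C1 now bears two ring neighbours, O2 and N5, beside the trifluoromethyl group, and C3 is a stereocentre with hydrogen, the oxazole ring, O2 and O4 on it.

The geometries come from B3LYP-D3(BJ)/def2-SVP; the barriers, electronic energies in the gas phase, count from the separated molecules. This step's barrier reads 16.6 kcal/mol at B3LYP/def2-SVP and 11.3 kcal/mol at B3LYP-D3(BJ)/def2-SVP, a move by -5.3 kcal/mol. Over 53 steps of the class, computed alike, that change has a median of -5.5 kcal/mol; its middle eight tenths run from -6.6 kcal/mol to -4.8 kcal/mol: this step lies inside that span. For a next step of this class computed alike: add the class's median to the barrier at B3LYP/def2-SVP and allow for 1.1 kcal/mol: in eight of ten or more of these steps the sum lay that near the barrier at B3LYP-D3(BJ)/def2-SVP. For this step too the sum came within the allowance: 11.1 kcal/mol, 0.2 kcal/mol from its barrier at B3LYP-D3(BJ)/def2-SVP; taken as it is, the barrier at B3LYP/def2-SVP misses that at B3LYP-D3(BJ)/def2-SVP by 5.3 kcal/mol; this step is one of the 53 steps counted.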